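`O=[c:9]1[o:8][n:5][c:4](-[c:6]2ccccc2C2OCCO2)[o:2]1`

A carbonyl oxygen sits on C9 and a benzene ring sits on C4, bonded through C6, in the reactant of `O=[c:9]1[o:8][n:5][c:4](-[c:6]2ccccc2C2OCCO2)[o:2]1>>O=[C:9]=[O:8].c1cc[c:6]([N:5]=[C:4]=[O:2])c(C2OCCO2)c1`. As drawn, from left to right, this step is a loss of carbon dioxide from a dioxazolone to an isocyanate (the Lossen type).

What else does the reactant carry? C9, O8, N5, C4 and O2 make up its five-membered ring, so C9 bears O8 and O2, and C4 bears O2 and N5. On the benzene ring, the carbon next to C6 bears a dioxolane ring, attached through the carbon between its two oxygens. That dioxolane ring has five members as well, and none of its atoms carries a label. The four remaining benzene carbons bear hydrogen. The reactant has no formal charge.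

Which bonds break? Three do. C6-C4 breaks, which takes the benzene ring off C4. N5-O8 breaks and C9-O2 breaks, which cuts the five-membered ring at two places. It falls into two fragments: one of C9, O8 and the carbonyl oxygen, the other of C4, N5 and O2.

What forms in their place? One bond forms, C6-N5, and the benzene ring stands on N5 in `[O:2]=[C:4]=[N:5][c:6]1ccccc1C1OCCO1`. C4-O2 rises to a double bond, and O8-C9 rises to a double bond, which completes `O=C=O`. N5 now bears C6 and C4, and C4 bears N5 and O2, the isocyanate group. The dioxolane ring stays on the carbon next to C6, with none of its bonds changed.

Both barriers are electronic energies in the gas phase, counted from the reactant at its lowest located minimum, on geometries from B3LYP-D3(BJ)/def2-SVP.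

39.3 kcal/mol at B3LYP-D3(BJ)/def2-SVP, 35.6 kcal/mol at B3LYP-D3(BJ)/def2-TZVP: this step's barrier moves by -3.7 kcal/mol between the two.

That move has a median of -3.9 kcal/mol in its class (132 steps computed alike) and runs from -4.5 kcal/mol to -3.1 kcal/mol in eight of ten: this step lies inside that span.

For a next step of this class computed alike: add the class's median to the barrier at B3LYP-D3(BJ)/def2-SVP and allow for 0.8 kcal/mol: so near the sum came to the barrier at B3LYP-D3(BJ)/def2-TZVP in eight of ten or more of these steps.

This step's own sum, 35.4 kcal/mol, misses its barrier at B3LYP-D3(BJ)/def2-TZVP by 0.2 kcal/mol: within the allowance. This step's barrier is better taken from ωB97M-V/def2-TZVP, which on the same geometries gives 43.0 kcal/mol.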